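Notes to self on the ring opening of `C[C@@H:1]1[O:2][C@@H:5]1C` to `C[C-:1]=[O+:2][CH2:5]C`.

Start with what is drawn. The reactant is a three-membered ring made of C1, O2 and C5. Each of the two ring carbons carries one methyl group and one hydrogen, and the hydrogen on C1 is called H1 here. In the product the ring is gone. C1 keeps its methyl group and O2 as its only neighbours and is drawn with a negative formal charge, while O2 is drawn with a positive one. C5 now sits between O2 and its methyl group and bears two hydrogens, one of them the former H1. Reading off the bookkeeping: C1-C5 breaks, C1-H1 breaks, and C5-H1 forms. H1 hops from one ring carbon to its neighbour while the link between those two carbons is given up.

What would one say from the structures alone? The forecaster pictured the ring's carbon-carbon link stretching before anything else. It reasoned that the hydrogen would cross over only once the two carbons stood apart. Since the two events were thought to be out of step, the forecaster expected a path in two stages over a single saddle. The forecaster judged the product to be a costly species, so the transition state should look like the product and come late. The barrier was expected to cover that cost plus the price of carrying hydrogen across a widening gap.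

Now the calculation. Conventions, so I do not have to look them up again: unless something else is named, an energy here is an electronic energy at B3LYP-D3(BJ)/def2-SVP in the gas phase, and a barrier is counted from the minimum at the reactant end of the path. Also, the charges are IAO charges and the bond orders are of Wiberg's kind, in the IAO basis.

Walking the path from the reactant end, the thing to watch at the opening point is where H1 stands relative to its two carbons and how long the ring bond is: at 23% of the stretch of the path in which the bonds change the electronic energy at B3LYP-D3(BJ)/def2-SVP in the gas phase is 68.1 kcal/mol above the minimum at the reactant end of the path, with C5-H1 at 1.57 Å (bond order 0.14), C1-H1 at 1.16 Å (0.77), C1-C5 at 1.81 Å (0.74).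

Next question is where the top lies and how high it is. For location, the transition state comes at 45% of the stretch of the path in which the bonds change. On where that puts the saddle, the blind forecast that the transition state would be late does not hold: judged by how far the bond changes have come, the transition state is central. The climb itself comes out as a barrier in electronic energy above the minimum at the reactant end of the path at B3LYP-D3(BJ)/def2-SVP in the gas phase that comes to 79.4 kcal/mol. A single point on the same geometry gives a barrier in electronic energy above the minimum at the reactant end of the path at ωB97M-V/def2-TZVP//B3LYP-D3(BJ)/def2-SVP in the gas phase that comes to 78.0 kcal/mol. The blind forecast of 58.0 kcal/mol for the barrier in electronic energy above the minimum at the reactant end of the path at B3LYP-D3(BJ)/def2-SVP in the gas phase lies 21.4 kcal/mol under the calculated value.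

Then the timing of the three bonds. Each one has its own midpoint marker: C1-H1 reaches half of its change at 39% of the stretch of the path in which the bonds change, C5-H1 reaches half of its change at 41% of that stretch, and C1-C5 reaches half of its change at 41% of that stretch. For the two bonds to hydrogen at the saddle, C1-H1 and C5-H1 are about equally far along at the transition state. As to the sequence of ring bond and new bond to hydrogen, the blind forecast that C1-C5 would change before C5-H1 along the path stays open: the calculation does not settle it. Concerning the overall form of the path, the forecast that the path would run in two stages does not hold: the path has a single stage.

Finally the product end. Things to check there: whether H1 has settled on C5, how wide the gap from C1 to C5 is, and what energy remains. Close to the end of the stretch, at 96% of the stretch of the path in which the bonds change the electronic energy at B3LYP-D3(BJ)/def2-SVP in the gas phase is 71.9 kcal/mol above the minimum at the reactant end of the path, with C5-H1 at 1.11 Å (bond order 0.90), C1-H1 at 2.04 Å (0.03), C1-C5 at 2.13 Å (0.12).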